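All the forecaster could see was the drawn step: `COC(OC)[C@@:9](C1CC1)([C:2](=[O:1])[O-:5])[N+:4]([O-])=[O:8]>>COC(OC)[C:9](C1CC1)=[N+:4]([O-])[O-:8].[C:2](=[O:1])=[O:5]`. It saw the structures, the bond that breaks, the level and the medium, and it saw no number of the calculation. The step drawn here, read from left to right, is a loss of carbon dioxide from a nitroacetate anion.

What can anyone read off the drawing? On the left, C9 bears four groups: the carboxylate carbon C2, the nitro nitrogen N4, a three-membered cyclopropyl ring and a carbon with two methoxy groups. On the right, C9 bears three groups, and N4 carries two negatively charged oxygens, O8 among them. C2 departs with O1 and O5 as carbon dioxide. C2-C9 breaks, C9-N4 rises to a double bond, N4-O8 drops to a single bond and O5-C2 rises to a double bond. The drawing leaves three things open: the height of the barrier, the length of C2-C9 at the transition state, and where on the path that transition state lies.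

The forecaster reasoned that the electron pair left on C9 would be taken up by the nitro group. It argued that the nitro group would be among the strongest acceptors for a carbanion centre, so the barrier should stay down. The forecaster thought the cyclopropyl ring would lend some further help to the emerging trigonal centre. The forecaster judged that C9 would flatten as C2 leaves, and that this should lower the barrier further. It reasoned that the charge would stay similar on both sides, so the surrounding medium should favour neither end strongly. The forecaster reasoned that so well stabilised a carbanion would need no very advanced transition state. It expected a stretched C2-C9 bond there, and it expected the transition state to be central.

What has to be known first is the height of the climb. Energies are given in electronic energy at ωB97M-V/def2-TZVP//B3LYP-D3(BJ)/ma-def2-SVP (with p functions on hydrogen) in a conductor-like polarizable continuum model of water and a barrier is counted from the minimum at the reactant end of the path, unless something else is named; the geometries were optimised in that medium too. The calculation gives a barrier of 15.0 kcal/mol above the minimum at the reactant end of the path, in electronic energy at ωB97M-V/def2-TZVP//B3LYP-D3(BJ)/ma-def2-SVP (with p functions on hydrogen) in a conductor-like polarizable continuum model of water. The blind forecast of 19.0 kcal/mol for the barrier in electronic energy above the minimum at the reactant end of the path at ωB97M-V/def2-TZVP//B3LYP-D3(BJ)/ma-def2-SVP (with p functions on hydrogen) in a conductor-like polarizable continuum model of water lies 4.0 kcal/mol over the calculated value. And what separates the two ends of the path? The step as a whole comes with a reaction energy that comes to 5.9 kcal/mol between the minima at the two ends of the path, in electronic energy at ωB97M-V/def2-TZVP//B3LYP-D3(BJ)/ma-def2-SVP (with p functions on hydrogen) in a conductor-like polarizable continuum model of water.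

How far must the two carbons part to reach the saddle point? The optimised structures have a C2-C9 distance of 1.60 Å at the reactant end of the path and a C2-C9 distance of 2.21 Å at the transition state. The forecast of 2.08 Å for C2-C9 is 0.13 Å shorter than the calculated value and counts as a hit.

A distance alone leaves the electrons unaccounted for, and the remaining questions need another measure. The bond orders are of Wiberg's kind, in the IAO basis and the charges are IAO charges, at B3LYP-D3(BJ)/ma-def2-SVP (with p functions on hydrogen). What do the two carbons of the breaking bond carry? The calculation places a charge of 0.52 e on C2 at the reactant end of the path and a charge of 0.61 e on C2 at the transition state. Its other end has a charge of 0.01 e on C9 at the reactant end of the path and a charge of -0.09 e on C9 at the transition state.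

How far have the bonds around them come? The departing fragment shows O5-C2 with a bond order of 1.76 and C2-O1 with a bond order of 1.76. On the nitro side stand C9-N4 with a bond order of 1.19 and N4-O8 with a bond order of 1.30. The bond that breaks comes out as C2-C9 with a bond order of 0.27. C2-C9 stands at 68% of its change in bond order. Along the path the bonds change in one stage. As for where the transition state lies, the blind forecast that the transition state would be central does not hold: the transition state is late.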